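At the reactant end of the path stand two molecules, and the reaction as drawn joins them: `C/[N+:1]([CH2-:3])=[CH:6]/C.C[C:4](C)=[CH:5]OC(F)(F)F>>C[N:1]1[CH2:3][C@@H:5](OC(F)(F)F)[C:4](C)(C)[C@H:6]1C`. As drawn, from left to right, this step is a 1,3-dipolar cycloaddition of an azomethine ylide to an alkene.

The left-hand molecule has N1 in the middle. N1 carries a formal positive charge and a methyl group; it is joined by a double bond to C6, which bears a methyl group and a hydrogen, and by a single bond to C3, a methylene end with a formal negative charge. The right-hand molecule has a double bond between C4 and C5. C4 bears two methyl groups; C5 bears a hydrogen and the trifluoromethoxy group, attached through oxygen.

Two bonds form, C6-C4 and C3-C5. C6-N1 drops to a single bond, and C4-C5 drops to a single bond. On the right of the arrow, N1, C3, C5, C4 and C6 make a ring of five atoms, and the formal charges are gone. In that ring C4 with its two methyl groups stands next to C6 with its methyl group, and C5 with the trifluoromethoxy group stands next to C3. The transition state of this step is exo, with the trifluoromethoxy group as the reference group.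

From here on, energies are given in electronic energy at B3LYP-D3(BJ)/def2-SVP in the gas phase and a barrier is counted from the complex of the two partners, unless something else is named. Bond orders are Wiberg bond orders in the IAO basis.

Where on the path does the transition state lie? The transition state is reached at 36% of the stretch of the path in which the bonds change. The bonds to look at there are C6-C4 and C3-C5. 36% of the way along the stretch of the path in which the bonds change, the electronic energy at B3LYP-D3(BJ)/def2-SVP in the gas phase lies 8.2 kcal/mol above the complex of the two partners; C6-C4 measures 2.44 Å (bond order 0.27), C3-C5 measures 2.43 Å (0.28). For the height of that saddle point, the calculation finds an 8.2 kcal/mol barrier at B3LYP-D3(BJ)/def2-SVP in the gas phase, in electronic energy, above the complex of the two partners. Beside it stands a 10.2 kcal/mol barrier at ωB97M-V/def2-TZVP//B3LYP-D3(BJ)/def2-SVP in the gas phase, in electronic energy, above the complex of the two partners.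

How far have the two forming bonds come at that saddle point, judged by their bond orders? The two forming bonds have made 27% of their change in bond order at the transition state, on average: by that measure (under 40% early, over 60% late) it is early; where it lies on the way, in per cent of the stretch, is another measure.

Is one of C6-C4 and C3-C5 further on at the saddle point? C6-C4 and C3-C5 are about equally far along at the transition state.

Do the two bonds change together along the whole path, or one after the other? Along the path C6-C4 and C3-C5 change together. The path runs in one stage. Take each of the two bonds on its own: C6-C4 has made half of its change by 52% of the stretch of the path in which the bonds change, and C3-C5 has made half of its change by 52% of that stretch.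

Next, look again at C6-C4 and C3-C5. 98% of the way along the stretch of the path in which the bonds change, the electronic energy at B3LYP-D3(BJ)/def2-SVP in the gas phase lies 41.5 kcal/mol below the complex of the two partners; C6-C4 measures 1.68 Å (bond order 0.91), C3-C5 measures 1.67 Å (0.93). At 98% of that stretch the path is not yet at its end: the energy there lies 15.2 kcal/mol above the minimum at the product end of the path. The step as a whole comes out with a -56.7 kcal/mol reaction energy at B3LYP-D3(BJ)/def2-SVP in the gas phase, in electronic energy, between the minima at the two ends of the path.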